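Which bonds have to be made and which broken in `CC/[N:9]=[N+:7](\C)[N-:4]C(C)=O.C[CH:5]=[CH2:8]>>CC[N:9]1[N:7](C)[N:4](C(C)=O)[CH2:8][C@@H:5]1C`?

The step drawn here, read from left to right, is a 1,3-dipolar cycloaddition of an azimine to an alkene.

N9-C5 and N4-C8 are the two new bonds on the product side. N9-N7 drops to a single bond, and C5-C8 drops to a single bond. No atom leaves its partner, and no bond is lost outright.

What are the two molecules on the left? The azimine is a chain of three nitrogens, N9, N7 and N4. N9 carries an ethyl group and is doubly bonded to N7. N7 carries a methyl group and the formal positive charge. N4 carries the formal negative charge and an acetyl group, joined through its carbonyl carbon. The alkene is propene: C5 bears a methyl group and one hydrogen, and C8 is a methylene end.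

What stands on the right? One neutral molecule with a saturated ring of five atoms. The ring runs N9, N7, N4, C8, C5 and back to N9. Neither formal charge remains. C5 is a stereocentre, drawn with one defined configuration, and C8 is a ring methylene.

The comparison is of electronic energies in the gas phase; only the level of the energy changes: the geometries are those of B3LYP-D3(BJ)/def2-SVP; a reaction energy is the difference between the separate, relaxed molecules of the two sides. This step's reaction energy is -39.6 kcal/mol at B3LYP/def2-SVP and -49.0 kcal/mol at B3LYP-D3(BJ)/def2-SVP: the reaction energy shifts by -9.4 kcal/mol. Among the 232 steps counted for this class, the same change of level shifts the reaction energy by -9.4 kcal/mol in the median, by -10.9 kcal/mol to -7.8 kcal/mol in eight of ten; this step, one of those counted, lies inside that span. On a further step of the class, take 9.4 kcal/mol off the value at B3LYP/def2-SVP, and the result estimates its reaction energy at B3LYP-D3(BJ)/def2-SVP; the margin is 1.6 kcal/mol, as far as that span reaches from the median; the margin tells how well the one level can stand in for the other in this class, not how accurate either is. On this step -39.6 kcal/mol less 9.4 kcal/mol gives -49.0 kcal/mol, which is the value computed at B3LYP-D3(BJ)/def2-SVP to the tenth.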